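Student: What happens, bond by bond, in `Clc1ccc([N:7]=[N+:4]=[N-:1])cc1.CO/[CH:3]=[CH:9]/C>>CO[C@@H:3]1[N:7](c2ccc(Cl)cc2)[N:4]=[N:1][C@H:9]1C`?

Tutor: Let us start with the drawing and look at what sits on each reacting atom. Partner A is `[N-:1]=[N+:4]=[N:7]c1ccc(Cl)cc1`, which bears N1, N4 and N7, and partner B is `C/[CH:9]=[CH:3]/OC`, which bears C3 and C9. In partner A the three nitrogens stand in a chain: N7 carries the benzene ring, which bears chlorine at the para position, N4 in the middle bears a formal positive charge, and N1 at the end bears a formal negative charge and has no substituent. In partner B, C3 and C9 share the double bond; C3 carries the methoxy group through its oxygen, and C9 carries a methyl group. Now look at the product. N7 is bonded to C3 and N1 is bonded to C9, so a ring of five atoms closes, made of C3, N7, N4, N1 and C9. Two bonds form, N7-C3 and N1-C9. N7-N4 drops to a single bond, and C3-C9 drops to a single bond. As drawn, from left to right, this step is a 1,3-dipolar cycloaddition of an azide to an alkene.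

The nitrogen with the benzene ring meets the carbon with the methoxy group, and the unsubstituted end nitrogen meets the carbon with the methyl group. How long are the two new bonds at the saddle point? The optimised structure has N7-C3 at 2.30 Å and N1-C9 at 2.05 Å at the transition state. The closed ring has an N7-C3 distance of 1.46 Å at the product end of the path and an N1-C9 distance of 1.48 Å. Charges are IAO charges and bond orders are Wiberg bond orders in the IAO basis, at B3LYP-D3(BJ)/def2-SVP. In what sequence do the bonds change? The path runs in one stage, and along the path N1-C9 changes before N7-C3. How far has each new bond come? N1-C9 has made 42% of its change in bond order at the transition state, and N7-C3 has made 24% of its change in bond order. On average the two forming bonds stand at 33% of their change in bond order, and the saddle point is early.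

Which partner gives electrons? Partner B has given up 0.22 e of charge at the transition state. Among the frontier orbitals, the gap from the HOMO of partner B to the LUMO of partner A at B3LYP-D3(BJ)/def2-SVP, 4.6 eV, is smaller than the gap from the HOMO of partner A to the LUMO of partner B at B3LYP-D3(BJ)/def2-SVP, 7.5 eV.

For the energies, unless something else is named, an energy here is an enthalpy at ωB97M-V/def2-TZVP on geometries from B3LYP-D3(BJ)/def2-SVP in the gas phase and a barrier is counted from the complex of the two partners. What does it cost, in electronic energy, to bend each partner into shape? The electronic distortion energy of partner B at B3LYP-D3(BJ)/def2-SVP in the gas phase, 8.3 kcal/mol, is smaller than that of partner A, 24.7 kcal/mol. The 24.7 kcal/mol of electronic energy to distort partner A, the 8.3 kcal/mol of electronic energy to distort partner B and the electronic interaction energy of -20.8 kcal/mol between them add up to the barrier of 12.2 kcal/mol in electronic energy above the separated molecules at B3LYP-D3(BJ)/def2-SVP in the gas phase. How high is the climb itself? The calculation gives a 23.8 kcal/mol barrier at ωB97M-V/def2-TZVP//B3LYP-D3(BJ)/def2-SVP in the gas phase, in enthalpy, above the complex of the two partners. And where does the step end? The path closes on the ring product with a reaction energy of -27.1 kcal/mol at ωB97M-V/def2-TZVP//B3LYP-D3(BJ)/def2-SVP in the gas phase, in enthalpy, between the minima at the two ends of the path.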